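We have two drawings on the board, and we start with the groups on them: `c1ccc([CH:9]=[N+:4]=[N-:7])cc1.FC(F)(F)[C:8]#[C:2]C(F)(F)F>>FC(F)(F)[C:8]1=[C:2](C(F)(F)F)[N:7]=[N:4][C@H:9]1c1ccccc1` and `C[CH:9]=[N+:4]=[N-:7].FC(F)(F)[C:8]#[C:2]C(F)(F)F>>C[C@@H:9]1[N:4]=[N:7][C:2](C(F)(F)F)=[C:8]1C(F)(F)F`. In the first a phenyl ring sits directly on C9, the carbon end of the diazo unit. In the second a methyl group sits on that same atom. The alkyne is the same in both, with a trifluoromethyl group on C8 and another on C2. Two bonds form, C9-C8 and N7-C2, and a five-membered ring closes through N4. The one change therefore sits on an atom that gains a bond.

What would we expect from the structures alone? The forecaster thought that phenyl would raise the occupied orbital of the dipole further than methyl. The forecaster reasoned that the ring would also stabilize the diazo reactant by conjugation. It reasoned that C9 would lose part of that conjugation on the way to the transition state. The forecaster expected the ring beside the trifluoromethyl group on C8 to be a penalty as well. The forecaster judged that these two costs would outweigh the orbital benefit, so the methyl member should have the lower barrier. The forecaster also guessed a figure for the gap between the two barriers.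

What follows is electronic energy at ωB97M-V/def2-TZVP on geometries from B3LYP-D3(BJ)/def2-SVP in the gas phase, with each barrier counted from the separated molecules, wherever nothing else is named. The blind forecast that the methyl member would have the lower barrier holds: the barrier in electronic energy above the separated molecules at ωB97M-V/def2-TZVP//B3LYP-D3(BJ)/def2-SVP in the gas phase for the phenyl member, 5.2 kcal/mol, is higher than that for the methyl member, 2.8 kcal/mol. As for the size of the gap, the blind forecast of 2.0 kcal/mol for the gap by which the methyl member would lie below the other, both barriers taken in electronic energy above the separated molecules at ωB97M-V/def2-TZVP//B3LYP-D3(BJ)/def2-SVP in the gas phase, came out 0.4 kcal/mol too small, which counts as a hit.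

Now we set the two members side by side. The barrier in electronic energy above the separated molecules at ωB97M-V/def2-TZVP//B3LYP-D3(BJ)/def2-SVP in the gas phase of the phenyl member lies 2.4 kcal/mol above that of the methyl member. We write a second pair of barriers on the board: the barrier in electronic energy above the separated molecules at B3LYP-D3(BJ)/def2-SVP in the gas phase for the phenyl member, 1.9 kcal/mol, is higher than that for the methyl member, -0.4 kcal/mol.

Next we turn to the transition states. We begin with C9-C8, the bond that forms on the changed atom, and we take the charges on the four bond-forming atoms with it. The charges are IAO charges and the bond orders are of Wiberg's kind, in the IAO basis, at B3LYP-D3(BJ)/def2-SVP. The two members are about the same in the C9-C8 distance, the charge on C9, the charge on N7, the charge on C8 and the charge on C2, all at the transition state. Written out, the calculation has C9-C8 at 2.29 Å and N7-C2 at 2.32 Å at the transition state of the phenyl member, beside C9-C8 at 2.31 Å and N7-C2 at 2.38 Å at the transition state of the methyl member.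

The bond we ask about next is N7-C2, at the other end of the diazo unit from the changed group. N7-C2 at the transition state of the phenyl member, 2.32 Å, is shorter than that bond at the transition state of the methyl member, 2.38 Å. For the position of the saddle point on the path, the transition state is early in both members.

Each step ends in the closed ring, and here the reaction energy in electronic energy between the separate, relaxed molecules of the two sides at ωB97M-V/def2-TZVP//B3LYP-D3(BJ)/def2-SVP in the gas phase for the methyl member, -66.1 kcal/mol, is lower than that for the phenyl member, -59.7 kcal/mol.

Does the N7-C2 distance at the transition state go along with the barrier in this pair?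

In this pair the lower barrier in electronic energy above the separated molecules at ωB97M-V/def2-TZVP//B3LYP-D3(BJ)/def2-SVP in the gas phase goes with the longer N7-C2 distance at the transition state.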